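How high is the barrier to turning this amide? I start with the drawing. `[cH:4]1cc(cc[c:5]1[C:7]([N:2]1[CH2:6]Cc2c([CH2:1]1)sc(c2C#N)NCc1cccc(c1)F)=[O:3])F` I look for the moving part and find C7-N2. C7 holds O3 and, through C5, a fluorinated benzene ring. N2 sits in a ring fused to a thiophene. Its two ring neighbours are C1, the methylene on the thiophene, and C6, the other methylene. No bond forms or breaks: this is a turn around the bond from carbon to nitrogen of a tertiary amide. I have a forecast to test against a calculation. The energies and structures were taken from OrbMol v2, which is a neural network potential.

The forecaster began from the two methylenes on N2 and judged that the end forms differed only in which one lay next to O3, so they ought to be almost equal in energy. It took the barrier to come mainly from losing the donation of the nitrogen lone pair into the carbonyl. It reasoned that the aryl ring weakened that donation by competing for the carbonyl's demand for electrons, and that the twisted ring strained the planar ground state, both of which brought the barrier below that of a simple alkyl amide. It gave the para fluorine only a small role. With nothing around the molecule, it added, the polar planar form gained no extra stabilisation, which took the barrier down again. It saw the ring tying back the nitrogen's substituents, which limited crowding at the saddle, and it favoured the path with the lone pair pointing away from O3. At the saddle it pictured N2 going pyramidal and giving up its partial double bond, with the axis stretching, and on those grounds it committed to a figure.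

I turn to the numbers. Energies are gas-phase electronic energy, counted from the starting form, unless said otherwise. I find a climb of 12.8 kcal/mol in electronic energy to the saddle point and a free energy barrier of 12.8 kcal/mol at 298 K (low modes after Grimme). The barrier is that of a single starting conformer. On the barrier in electronic energy the forecaster offered 13.5 kcal/mol, which is 0.7 kcal/mol too high. The end lies at -0.5 kcal/mol in electronic energy against the start, which counts as level, and the free energy of the step at 298 K comes to -0.1 kcal/mol. The potential was built to copy ωB97M-V in def2-TZVPD.

Next I follow the atoms. In the form it leaves C1 stands on the side of O3, and in the form it reaches C6 does. In the form it leaves the torsion angle O3-C7-N2-C6 is about 150°, at the saddle point 62°, in the form it reaches about -5°. At the transition state the torsion O3-C7-N2-C1 comes to -66°; it is about 5° in the form it leaves and about -150° in the form it reaches. At the transition state C1 and C6 straddle the carbonyl plane and lean toward O3. Now I read the lengths. C7-N2 reads 1.44 Å in the transition structure, against 1.38 Å in the form it leaves and 1.37 Å in the form it reaches. For the axis at the transition state the guess came to 1.45 Å, 0.01 Å too long. The angle sum at N2 goes from 352° in the form it leaves to about 335° in the transition structure and to 352° in the form it reaches. In the form it leaves C7-O3 is 1.22 Å, at the saddle point 1.21 Å, in the form it reaches 1.22 Å. The aryl ring joins in. A turn about C7-C5 comes with the motion. In the form it leaves the twist about C7-C5 (zero when flat) is about 45°, at the transition state about 0°, in the form it reaches about 45°. C7-C5 goes from 1.50 Å in the form it leaves to 1.49 Å at the saddle point and to 1.50 Å in the form it reaches. I stop at the one path I have. Only one of the two paths over the top was computed.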